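Look at what has to be made and broken in `COC[NH2+:6][BH3-:3].Clc1cccc([N:5]=[CH2:7])c1>>COC[NH:6][BH2:3].Clc1cccc([NH:5][CH3:7])c1`: H6-N5 and H3-C7 form, H6-N6 and B3-H3 break. The step drawn here, read from left to right, is a transfer of two hydrogens from an amine borane to an imine.

Take the two structures one at a time. In the amine borane `[BH3-:3][NH2+:6]COC`, N6 is bonded to four atoms: B3, H6, a second hydrogen and the carbon of the methoxymethyl group. B3 holds three hydrogens, and H3 is one of them. As drawn, N6 bears the plus charge and B3 the minus charge. In the imine `[CH2:7]=[N:5]c1cccc(Cl)c1`, N5 is joined to the benzene ring, which carries a chlorine in the meta position, and C7 is a methylene end bonded to N5 by a double bond. So H6, on nitrogen, has to reach N5, and H3, on boron, has to reach C7. C7-N5 drops to a single bond. The imine becomes `[CH3:7][NH:5]c1cccc(Cl)c1`, with the former H6 on N5 and H3 now part of the methyl group at C7; the amine borane becomes `[BH2:3][NH:6]COC`, with one hydrogen on N6 and two on B3. Both hydrogens leave one molecule and both arrive on the other. What the drawing leaves open is where on the path the transition state lies, how high it stands and how the bonds keep pace with one another.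

To follow the path, you need to know what its numbers mean. The bond orders are of Wiberg's kind, in the IAO basis and the charges are IAO charges. Unless something else is named, barriers are counted from the complex of the two partners and given in electronic energy, in the gas phase, at B3LYP-D3(BJ)/def2-SVP.

Keep your eye on H6 and H3 and the bonds around them: 25% of the way along the stretch of the path in which the bonds change, the electronic energy at B3LYP-D3(BJ)/def2-SVP in the gas phase lies 9.0 kcal/mol above the complex of the two partners; H6-N5 measures 1.69 Å (bond order 0.14), H3-C7 measures 1.73 Å (0.16), H6-N6 measures 1.06 Å (0.76), B3-H3 measures 1.25 Å (0.79). Where does the transition state lie? 48% of the stretch of the path in which the bonds change lies before the transition state. How high does it stand? Reaching it means crossing a barrier of 13.1 kcal/mol at B3LYP-D3(BJ)/def2-SVP in the gas phase, in electronic energy, above the complex of the two partners, and beside that figure stands a barrier of 18.8 kcal/mol at ωB97M-V/def2-TZVP//B3LYP-D3(BJ)/def2-SVP in the gas phase, in electronic energy, above the complex of the two partners.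

Now H6: do H6-N6 and H6-N5 change together, or one after the other? Along the path H6-N6 and H6-N5 change together. H6-N6 is half changed at 54% of the stretch of the path in which the bonds change, and H6-N5 is half changed at 54% of that stretch. Which has come further at the transition state, the bonds at H3 or those at H6? At the transition state, H3-C7 is further along than H6-N5, and at the transition state, H6-N6 is less advanced than B3-H3. And the two bonds at H3, set against each other? B3-H3 and H3-C7 are about equally far along at the transition state. Is that transition state early, central or late? At the transition state the four forming and breaking bonds stand, on average, at 41% of their change in bond order; under 40% counts as early and over 60% as late, so it is central; the per cent of the stretch measures something else, the place on the way. The path runs in one stage.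

Then look again at the bonds at H6 and H3: 74% of the way along the stretch of the path in which the bonds change, the electronic energy at B3LYP-D3(BJ)/def2-SVP in the gas phase lies 6.3 kcal/mol below the complex of the two partners; H6-N5 measures 1.03 Å (bond order 0.80), H3-C7 measures 1.13 Å (0.81), H6-N6 measures 1.78 Å (0.09), B3-H3 measures 1.70 Å (0.13). The point at 74% of that stretch is not the path's end: its energy stands 23.2 kcal/mol above the minimum at the product end of the path. The calculation gives a reaction energy of -29.5 kcal/mol at B3LYP-D3(BJ)/def2-SVP in the gas phase, in electronic energy, between the minima at the two ends of the path.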